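Which end of the alkyne bonds to which end of the nitrone here, and how high is the barrier each way?

Let us begin with what the drawings show. The nitrone is `CC/[CH:1]=[N+:8](/C)[O-:9]`: C1 carries an ethyl group and a hydrogen, N8 carries a methyl group, and O9 sits on N8. N8 has a formal positive charge and O9 a formal negative charge. The alkyne is `c1cncc([C:4]#[CH:3])c1`: C3 is the terminal carbon with its hydrogen, and C4 carries the pyridyl ring.

Two bonds must form, and the two molecules can meet in two ways. On the substituted carbon at carbon path, `CC/[CH:1]=[N+:8](/C)[O-:9].c1cncc([C:4]#[CH:3])c1>>CC[C@@H:1]1[N:8](C)[O:9][CH:3]=[C:4]1c1cccnc1`, C1-C4 forms and O9-C3 forms, giving `CC[C@H]1C(c2cccnc2)=CON1C`. On the substituted carbon at oxygen path, `CC/[CH:1]=[N+:8](/C)[O-:9].c1cncc([C:4]#[CH:3])c1>>CC[C@@H:1]1[N:8](C)[O:9][C:4](c2cccnc2)=[CH:3]1`, C1-C3 forms and O9-C4 forms, giving `CC[C@H:1]1[CH:3]=[C:4](c2cccnc2)[O:9][N:8]1C`. Each product holds a five-membered ring, and in each C1-N8 drops to a single bond and C3-C4 drops from a triple to a double bond. The pyridyl ring ends on the carbon next to C1 in the one product and on the carbon next to O9 in the other.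

What should one expect from these structures alone? The forecaster reasoned that C1 meeting C4 would put the ethyl group and the pyridyl ring on adjacent forming centres. It reasoned that C1 meeting C3 would keep those two groups apart. The forecaster argued that the pyridyl ring would draw electrons and would place the larger lobe of the alkyne's empty orbital on C3. It mistakenly expected the filled orbital of the nitrone to have its larger lobe on C1, whereas in a nitrone that lobe is on the oxygen. On that mistaken premise, pairing large lobe with large lobe should then join C1 to C3 and O9 to C4. The forecaster expected that the substituted carbon at oxygen path would have the lower barrier. It also guessed a definite size for the gap.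

The setting, unless another is named: electronic energy, ωB97M-V/def2-TZVP//B3LYP-D3(BJ)/def2-SVP, the gas phase, with a barrier measured from the separated molecules. Concerning the order of the two barriers, the blind forecast that the substituted carbon at oxygen path would have the lower barrier holds: the barrier in electronic energy above the separated molecules at ωB97M-V/def2-TZVP//B3LYP-D3(BJ)/def2-SVP in the gas phase on the substituted carbon at carbon path, 13.8 kcal/mol, is higher than that on the substituted carbon at oxygen path, 12.6 kcal/mol. The blind forecast of 2.5 kcal/mol for the gap by which the substituted carbon at oxygen path would lie below the other, both barriers taken in electronic energy above the separated molecules at ωB97M-V/def2-TZVP//B3LYP-D3(BJ)/def2-SVP in the gas phase, came out 1.3 kcal/mol too large, which counts as a hit.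

Now let us walk each path to its transition state. At both, the reacting atoms form a ring of five atoms. Bond orders are Wiberg bond orders in the IAO basis, at B3LYP-D3(BJ)/def2-SVP. Take the pairing of C1 with C4. Its saddle point shows C1-C4 at 2.28 Å and O9-C3 at 1.99 Å at the transition state of the substituted carbon at carbon path, and the two forming bonds have made 31% of their change in bond order on average. The pairing of C1 with C3 gives a saddle point with C1-C3 at 2.16 Å and O9-C4 at 2.23 Å at the transition state of the substituted carbon at oxygen path, and the two forming bonds have made 30% of their change in bond order on average. The transition state is early in both paths.

Back at the barriers, the substituted carbon at oxygen path is favoured over the substituted carbon at carbon path, of the paths computed, and the barrier in electronic energy above the separated molecules at ωB97M-V/def2-TZVP//B3LYP-D3(BJ)/def2-SVP in the gas phase of the substituted carbon at carbon path lies 1.2 kcal/mol above that of the substituted carbon at oxygen path.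

How do the two saddle points compare in progress? The mean share of their change in bond order that the two forming bonds have made at the transition state of the substituted carbon at oxygen path, 30%, and that at the transition state of the substituted carbon at carbon path, 31%, are about the same. And in synchronicity? The synchronicity at the transition state of the substituted carbon at oxygen path, 0.84, is smaller than that at the transition state of the substituted carbon at carbon path, 0.91.

Now look at the two products. The reaction energy in electronic energy between the separate, relaxed molecules of the two sides at ωB97M-V/def2-TZVP//B3LYP-D3(BJ)/def2-SVP in the gas phase on the substituted carbon at carbon path, -49.4 kcal/mol, is higher than that on the substituted carbon at oxygen path, -51.0 kcal/mol. Finally, the barrier in electronic energy above the separated molecules at B3LYP-D3(BJ)/def2-SVP in the gas phase on the substituted carbon at oxygen path, 7.6 kcal/mol, is lower than that on the substituted carbon at carbon path, 9.0 kcal/mol.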